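Student: What happens, bond by bond, on the way from these two molecules to the five-membered ring?

Tutor: Let us begin with what the drawing itself tells you. Here is the reaction: `c1csc([C:1]#[N+:7][O-:4])c1.CS(=O)(=O)[C:6](C)=[CH2:9]>>CS(=O)(=O)[C@:6]1(C)[O:4][N:7]=[C:1](c2cccs2)[CH2:9]1`. Look at the left-hand molecule. C1 carries the thiophene ring and is bonded to N7, and N7 carries O4. In this drawing O4 bears a formal negative charge and N7 a formal positive one. Now take the right-hand molecule. Its double bond joins C6 and C9. C6 carries a methyl group and the methylsulfonyl group, and C9 is a methylene end with two hydrogens. As drawn, from left to right, this step is a 1,3-dipolar cycloaddition of a nitrile oxide to an alkene.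

Compare the two sides of the drawing, and you can name what has to change. Two bonds form, C1-C9 and O4-C6, while C9-C6 drops to a single bond and C1-N7 drops from a triple to a double bond. The atoms C1, N7, O4, C6 and C9 make up the new ring. The methyl group and the methylsulfonyl group both stay on C6, and the thiophene ring stays on C1.

The drawing stops there, and the calculation takes over. Here the level is B3LYP-D3(BJ)/def2-SVP in the gas phase, energies are told in electronic energy and a barrier is measured from the complex of the two partners, save where something else is named. Bond orders are Wiberg bond orders in the IAO basis. Along the path the bonds change in one stage.

Where does the transition state lie within the stretch in which the bonds change? 30% of the stretch of the path in which the bonds change lies before the transition state. And how far have the bond changes come there? Judged by how far the bond changes have come at the transition state, 25% on average (under 40% early, over 60% late), the transition state is early; the per cent of the stretch says where it lies on the way, which is another measure.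

How high does the transition state stand? The calculation finds a barrier of 17.1 kcal/mol in electronic energy above the complex of the two partners at B3LYP-D3(BJ)/def2-SVP in the gas phase. The same geometry carries a barrier of 18.7 kcal/mol in electronic energy above the complex of the two partners at ωB97M-V/def2-TZVP//B3LYP-D3(BJ)/def2-SVP in the gas phase.

Now walk on along the path, with your eye on the atoms C1, C9, O4 and C6. What lengths and bond orders do C1-C9 and O4-C6 show next? Once 49% of the stretch of the path in which the bonds change lies behind, the electronic energy at B3LYP-D3(BJ)/def2-SVP in the gas phase has come to 12.0 kcal/mol above the complex of the two partners; C1-C9 measures 1.93 Å (bond order 0.61), O4-C6 measures 2.22 Å (0.38). And what do the same two atom pairs show then? Once 96% of that stretch lies behind, the energy has come to -25.5 kcal/mol; C1-C9 measures 1.55 Å (bond order 0.97), O4-C6 measures 1.63 Å (0.82).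

The point at 96% of that stretch is not the path's end: its energy stands 11.5 kcal/mol above the minimum at the product end of the path. The step has a reaction energy of -37.0 kcal/mol in electronic energy between the minima at the two ends of the path at B3LYP-D3(BJ)/def2-SVP in the gas phase. B3LYP-D3(BJ)/def2-SVP puts this step's reaction energy too high: on the same geometries ωB97M-V/def2-TZVP gives -45.4 kcal/mol.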